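`O=[S:5]1(=O)[CH2:4][CH:2]=[CH:8][C@@H:6]1c1ccoc1`

Do C4-S5 and C6-S5 both have to break in `O=[S:5]1(=O)[CH2:4][CH:2]=[CH:8][C@@H:6]1c1ccoc1>>O=[S:5]=O.c1cc(/[CH:6]=[CH:8]\[CH:2]=[CH2:4])co1`, and which bonds have to be made?

The step drawn here, read from left to right, is a cheletropic loss of sulfur dioxide from a 3-sulfolene to a diene.

Yes: C4-S5 and C6-S5 are the two bonds that break, and they are the two bonds that tie S5 to carbon. The reactant is a five-membered ring of one sulfur and four carbons. In it, S5 carries two doubly bonded oxygens and stands between C4 and C6. C4 is a methylene carbon bonded to C2, C2 is double-bonded to C8, and C8 is bonded to C6. C6 bears one hydrogen and a furan ring, attached through a ring carbon that is not bonded to the furan oxygen, and C6 is a stereocentre as drawn. Two molecules stand on the product side. One is sulfur dioxide, S5 with its two oxygens. The other is an open diene, the chain C4, C2, C8, C6 with the furan ring on C6. No atom pair is joined here that was unjoined in the reactant. Between carbons already linked, C4-C2 rises to a double bond, C8-C6 rises to a double bond, and C2-C8 drops to a single bond. C4 is now a methylene end, and the furan ring and C2 are drawn on the same side of C8-C6.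

The energies are electronic, in the gas phase; both levels are run on one set of geometries, from B3LYP-D3(BJ)/def2-SVP; reaction energies are differences between the separate, relaxed molecules of the two sides. The reaction energy of this step is 5.1 kcal/mol at B3LYP-D3(BJ)/def2-SVP, 15.5 kcal/mol at ωB97M-V/def2-TZVP; that is a shift of +10.4 kcal/mol. In this class, with 493 steps counted, the shift has its median at +8.8 kcal/mol; +7.6 kcal/mol to +10.1 kcal/mol holds eight of ten; this step is among those counted and lies over that span. For a further step of this class, add 8.8 kcal/mol to the value at B3LYP-D3(BJ)/def2-SVP, and the result estimates its reaction energy at ωB97M-V/def2-TZVP, with a margin of 1.3 kcal/mol, that span's farthest reach from its median; the margin is on the shift between the two levels alone, not on how accurate either level is. Applied to this step, the rule turns 5.1 kcal/mol into 13.9 kcal/mol (plus 8.8 kcal/mol); the value computed at ωB97M-V/def2-TZVP is 15.5 kcal/mol; 1.6 kcal/mol apart, outside the margin.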